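Student: Can I say how high this barrier is before I compute anything for the molecule itself?

Tutor: What can be said about the barrier at that stage? Begin with what the drawings give. The reactant is `C/[C:2](C[C:4](=O)[NH2:9])=[CH:8]\N`, an open chain that carries a primary amide at one end and a carbon-carbon double bond with an amino group at the other. The product is `C[C:2]1([CH:8](N)[NH2:9])C[C:4]1=O`, in which a ring of three carbon atoms has closed and C4 is now the carbon of a keto group. Read the labels across the arrow. C4-C2 forms, and that closes the small ring. N9-C8 forms, so the nitrogen that belonged to the amide now stands on C8 next to the amino group that was already there. C4-N9 breaks, which takes the nitrogen away from C4. C2-C8 drops to a single bond. The four labelled atoms, C2, C4, N9 and C8, make up a ring of four atoms at the transition state.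

With the bond changes named, you can look for relatives. By what do they count as relatives, and how many are there?

The class is defined by the bonds that form, break and change their bond order (C4-C2 and N9-C8 form, C4-N9 breaks, and C2-C8 changes its bond order), by one reactant molecule and by the RGD1 data set, computed anew at B3LYP-D3(BJ)/def2-SVP; nothing else is shared by rule. The numbers of the class are counted over the 32 reactions of this class from the RGD1 data set that we have computed anew, each with a path of our own that joins its two ends.

Before the energies, one convention: what follows is electronic energy at ωB97M-V/def2-TZVP on geometries from B3LYP-D3(BJ)/def2-SVP in the gas phase wherever nothing else is named, with each barrier counted from the minimum at the reactant end of the path.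

How close does such a card come when it is tried on its own members? The test over them yields a mean absolute error of 11.9 kcal/mol for the card's own estimate of the barrier in electronic energy (the median of the other members), each member left out in turn. Keep that number beside whatever the card tells you next.

Where does the class itself lie? Its anchor is a median barrier of the class of 79.4 kcal/mol in electronic energy above the minimum at the reactant end of the path. Toward the bottom of the spread stands a 10th-percentile barrier of the class of 65.1 kcal/mol. A median is a median, and it is not the barrier of your molecule.

What does the card then say for this reaction, and how did that turn out? Here the class card's estimate of 79.5 kcal/mol for the barrier in electronic energy above the minimum at the reactant end of the path at ωB97M-V/def2-TZVP//B3LYP-D3(BJ)/def2-SVP in the gas phase, made without this reaction, came out 7.6 kcal/mol too high.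

The path computed for the molecule itself has a barrier of 71.9 kcal/mol in electronic energy above the minimum at the reactant end of the path at ωB97M-V/def2-TZVP//B3LYP-D3(BJ)/def2-SVP in the gas phase. Across the step the calculation finds a reaction energy of 41.7 kcal/mol in electronic energy between the minima at the two ends of the path at ωB97M-V/def2-TZVP//B3LYP-D3(BJ)/def2-SVP in the gas phase.

The same game can be played with the geometry of the saddle point. What distances does the class show for the three bonds? There is a median C4-C2 length of 1.62 Å at the transition states of the class, then a median C4-N9 length of 1.64 Å, and for the nitrogen's new bond a 90th-percentile N9-C8 length of 2.05 Å.

Now the estimates for your molecule, bond by bond. For the bond that closes the ring, the class card's estimate of 1.62 Å for C4-C2 at the transition state, made without this reaction, came out 0.10 Å too short. For the bond that the nitrogen makes, the class card's estimate of 1.90 Å for N9-C8 at the transition state, made without this reaction, came out 0.07 Å too long. For the bond that the nitrogen gives up, the class card's estimate of 1.66 Å for C4-N9 at the transition state, made without this reaction, came out 0.10 Å too long.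

What does the optimised saddle point itself look like? It has C4-C2 at 1.72 Å and N9-C8 at 1.83 Å and C4-N9 at 1.56 Å at the transition state.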